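`COC(=O)[CH:1]=[N+:7]=[N-:2].[CH2:4]=[S:8]`

Bonds to track by label: C1 to S8 and N2 to C4, in `COC(=O)[CH:1]=[N+:7]=[N-:2].[CH2:4]=[S:8]>>COC(=O)[C@@H:1]1[N:7]=[N:2][CH2:4][S:8]1`.

As drawn, from left to right, this step is a 1,3-dipolar cycloaddition of a diazo compound to a thiocarbonyl group.

Left side: methyl diazoacetate. C1 carries one hydrogen and the methyl ester group, and a double bond joins it to N7, which bears the formal plus charge; the formal minus charge sits on the end nitrogen, N2. Its partner is thioformaldehyde, a methylene carbon, C4, double-bonded to S8. Right side: one neutral molecule, a five-membered ring of C1, N7, N2, C4 and S8, with a double bond between N7 and N2. New on the product side are C1-S8 and N2-C4. C1-N7 drops to a single bond. S8-C4 drops to a single bond. C1 now bears hydrogen, the ester group, N7 and S8, and is drawn as one stereocentre configuration. C4 is a methylene between N2 and S8.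

The comparison is of electronic energies in the gas phase; both levels are run on one set of geometries, from B3LYP-D3(BJ)/def2-SVP; each reaction energy is taken between the separate, relaxed molecules of the two sides. This step's reaction energy reads -30.1 kcal/mol at M06-2X/def2-TZVP and -32.9 kcal/mol at ωB97M-V/def2-TZVP; the shift is -2.8 kcal/mol. In this class, with 71 steps counted, shifts run from -4.0 kcal/mol to -2.6 kcal/mol in eight cases of ten, with a median of -3.3 kcal/mol; among those counted, this step lies inside that span. For a further step in this class, the estimate of the reaction energy at ωB97M-V/def2-TZVP is the value at M06-2X/def2-TZVP less 3.3 kcal/mol, allowing 0.7 kcal/mol (how far the span above reaches from its median); what the margin covers is the shift's spread among the counted steps, not the error of either level. This step by the rule: -30.1 kcal/mol less 3.3 kcal/mol comes to -33.4 kcal/mol; at ωB97M-V/def2-TZVP the calculation gives -32.9 kcal/mol, a gap of 0.5 kcal/mol, inside the margin.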